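Let us start at the board with what the drawing gives us: `COC(=O)[N:3]=[N+:7]=[N-:1].COCC[C:6]#[CH:9]>>COCC[c:6]1[n:1][n:7][n:3](C(=O)OC)[cH:9]1`. The azide `COC(=O)[N:3]=[N+:7]=[N-:1]` carries the ester group on N3, and that group stays on N3 in the product. The alkyne `[CH:9]#[C:6]CCOC` has a hydrogen on C9 and a chain on C6. Two bonds form, N1-C6 and N3-C9. Now we swap the alkyne for `[CH:9]#[C:6]COCC` and keep the azide. Both alkynes put a methylene on C6. In the methoxymethyl member a second methylene comes next, then the oxygen with its methyl group; in the ethoxy member the oxygen stands on the methylene at C6 and carries an ethyl group. The change sits beyond the atom next to C6, and it moves the oxygen by one carbon.

What would one expect from these structures? The forecaster reasoned that the ester group would pull density from the nitrogen chain, and that the alkyne would act as the donor partner. It reasoned that the ethoxy oxygen, closer to the triple bond, would pull harder on it and should raise that barrier a little. The forecaster thought that a weak contact between that oxygen and N7 might give a little back. The forecaster judged that the two effects would oppose each other. It expected the two barriers to be about the same, with the methoxymethyl member very slightly lower if anything.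

Unless the sentence names something else, read every energy as electronic energy at ωB97M-V/def2-TZVP on geometries from B3LYP-D3(BJ)/def2-SVP in the gas phase and every barrier as measured from the separated molecules. On the barriers, the blind forecast that the two barriers would come out about the same does not hold: the barrier in electronic energy above the separated molecules at ωB97M-V/def2-TZVP//B3LYP-D3(BJ)/def2-SVP in the gas phase for the methoxymethyl member, 23.7 kcal/mol, is higher than that for the ethoxy member, 20.5 kcal/mol. The blind forecast of 0.4 kcal/mol for the gap between the two barriers in electronic energy above the separated molecules at ωB97M-V/def2-TZVP//B3LYP-D3(BJ)/def2-SVP in the gas phase came out 2.8 kcal/mol too small. Read from one member to the other, the barrier in electronic energy above the separated molecules at ωB97M-V/def2-TZVP//B3LYP-D3(BJ)/def2-SVP in the gas phase of the ethoxy member lies 3.2 kcal/mol below that of the methoxymethyl member.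

Now we look at each transition state and take the new bonds one at a time. Bond orders are Wiberg bond orders in the IAO basis and charges are IAO charges, at B3LYP-D3(BJ)/def2-SVP. Our swap sits on the chain at C6. The bond to ask about is N1-C6, and then N3-C9. N1-C6 and N3-C9 are about equally far along at the transition state of the methoxymethyl member, and at the transition state of the ethoxy member, N1-C6 and N3-C9 are about equally far along. Setting the two members side by side, the two members are about the same in the share of its change in bond order that N3-C9 has made, the share of its change in bond order that N1-C6 has made, the charge on N3, the charge on N1 and the charge on C9, all at the transition state. As for the place on the path, the transition state is early in both members. At the carbon bearing the chain, the calculation places -0.04 e on C6 at the transition state of the methoxymethyl member and -0.06 e on C6 at the transition state of the ethoxy member.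

At the product end of the path, the reaction energy in electronic energy between the separate, relaxed molecules of the two sides at ωB97M-V/def2-TZVP//B3LYP-D3(BJ)/def2-SVP in the gas phase for the methoxymethyl member, -68.1 kcal/mol, and that for the ethoxy member, -68.7 kcal/mol, are about the same. Beside all this we write a second pair of barriers, and there the barrier in electronic energy above the separated molecules at B3LYP-D3(BJ)/def2-SVP in the gas phase for the ethoxy member, 13.5 kcal/mol, is lower than that for the methoxymethyl member, 16.6 kcal/mol.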